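I start with what is drawn. `C[C@@H:6]1[N:5]=[N:9][CH2:4][CH:3]=[C:2]1C1CC1` and `C[C@@H:6]1[N:5]=[N:9][CH2:4][CH:3]=[C:2]1C[Si](C)(C)C` are both six-membered rings. N5 and N9 share a double bond, C2 and C3 share another, C4 is a methylene and C6 carries a methyl group. The step for the first of them is `C[C@@H:6]1[N:5]=[N:9][CH2:4][CH:3]=[C:2]1C1CC1>>C/[CH:6]=[C:2](/C1CC1)[CH:3]=[CH2:4].[N:5]#[N:9]`, and the second runs over the same labelled atoms. I list the changes. C6-N5 breaks. C4-N9 breaks. C6-C2 rises to a double bond, C3-C4 rises to a double bond, N5-N9 rises to a triple bond, and C2-C3 drops to a single bond. N5 and N9 leave as dinitrogen, and a diene stays behind.

One thing differs between the two: the group on C2. In one member it is cyclopropyl, in the other (trimethylsilyl)methyl. Now I place it. C2 lies on C6-C2 and on C2-C3, so the group sits on an atom whose bonds change order. Neither breaking bond ends at C2. C2 is joined to C6, so the group stands next to an atom that loses its bond to nitrogen. C3 lies between C2 and C4, so the other breaking bond is one atom further away.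

What should that do to the barrier? The forecaster reasoned that the group would act only indirectly on the breaking bonds. It argued that any influence would pass through C2 and C3 and through conjugation with the forming diene. It expected the two barriers to be the same.

I need energies now. The level is ωB97M-V/def2-TZVP//B3LYP-D3(BJ)/def2-SVP in the gas phase and the energies are given in electronic energy, unless something else is named; a barrier is counted from the reactant at its lowest located minimum. Which member comes out where? The blind forecast that the two barriers would come out about the same does not hold: the barrier in electronic energy above the reactant at its lowest located minimum at ωB97M-V/def2-TZVP//B3LYP-D3(BJ)/def2-SVP in the gas phase for the cyclopropyl member, 18.3 kcal/mol, is higher than that for the (trimethylsilyl)methyl member, 17.2 kcal/mol. On the size of the gap, the blind forecast of 0.4 kcal/mol for the gap between the two barriers in electronic energy above the reactant at its lowest located minimum at ωB97M-V/def2-TZVP//B3LYP-D3(BJ)/def2-SVP in the gas phase came out 0.7 kcal/mol too small. I commit to this as my working figure: the barrier in electronic energy above the reactant at its lowest located minimum at ωB97M-V/def2-TZVP//B3LYP-D3(BJ)/def2-SVP in the gas phase of the cyclopropyl member lies 1.1 kcal/mol above that of the (trimethylsilyl)methyl member.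

Next I put the two transition states side by side. By bond order is meant the Wiberg bond order in the IAO basis, at B3LYP-D3(BJ)/def2-SVP. The group stands one atom from C6. My next bond is C6-N5, and then C4-N9. Bond by bond, the two members are about the same in the C6-N5 distance, the C4-N9 distance, the share of its change in bond order that C6-N5 has made and the share of its change in bond order that C4-N9 has made, all at the transition state.

I stay with the (trimethylsilyl)methyl member for a moment. C6-N5 at the transition state of the (trimethylsilyl)methyl member, 1.86 Å, and C4-N9, 1.87 Å, are about the same. At the transition state of the (trimethylsilyl)methyl member, C4-N9 and C6-N5 are about equally far along. I move to the other member: C4-N9 and C6-N5 are about equally far along at the transition state of the cyclopropyl member.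

Where on the path do these saddle points sit? The transition state is central in both members.

Where does the step end? The reaction energy in electronic energy between the separate, relaxed molecules of the two sides at ωB97M-V/def2-TZVP//B3LYP-D3(BJ)/def2-SVP in the gas phase for the (trimethylsilyl)methyl member, -33.8 kcal/mol, and that for the cyclopropyl member, -34.4 kcal/mol, are about the same.

A last pair of barriers remains for me to write down: the barrier in electronic energy above the reactant at its lowest located minimum at B3LYP-D3(BJ)/def2-SVP in the gas phase for the cyclopropyl member, 14.1 kcal/mol, is higher than that for the (trimethylsilyl)methyl member, 13.0 kcal/mol.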